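Of the bonds that must change in this step, which one moves first along the path? The step as drawn is `FC(F)(F)[C:9]#[C:4][CH2:2][B:3]1OCCO1.FC[CH:8]=[O:5]>>FC[C@@H:8]([C:9](C(F)(F)F)=[C:4]=[CH2:2])[O:5][B:3]1OCCO1`. The step drawn here, read from left to right, is a propargylboration of an aldehyde, in which the far end of the triple bond takes the carbonyl carbon over a ring of six. Partner A is `FC(F)(F)[C:9]#[C:4][CH2:2][B:3]1OCCO1`, which bears C2, B3, C4 and C9, and partner B is `[O:5]=[CH:8]CF`, which bears O5 and C8.

Start with the structures. In partner A, C9 carries a trifluoromethyl group and is the far end of the triple bond C9-C4. C4 is joined to the methylene carbon C2, and C2 holds B3, which belongs to a five-membered ring of boron, two oxygens and two carbons. In partner B, the carbonyl carbon C8 carries a fluoromethyl group and is double-bonded to O5. Two bonds form, C9-C8 and B3-O5, and one breaks, C2-B3. B3 has three bonds on each side of the arrow: it trades C2 for O5. Meanwhile O5-C8 drops to a single bond, C4-C2 rises to a double bond, and C9-C4 ends as a double bond.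

The drawing leaves the timing open. Does O5 reach B3 while C9 is still apart from C8? Does C2-B3 keep pace with either new bond? And which partner gives electrons?

At the transition state the reacting atoms form a ring of six atoms, and the optimised structure has 2.26 Å for C9-C8 and 1.53 Å for B3-O5 and 1.76 Å for C2-B3 at the transition state. Those distances stand against C2-B3 measuring 1.58 Å at the reactant end of the path, C9-C8 measuring 1.53 Å at the product end of the path and B3-O5 measuring 1.36 Å. How far has each bond come? Bond orders are Wiberg bond orders in the IAO basis and charges are IAO charges, at B3LYP-D3(BJ)/def2-SVP. On that measure, B3-O5 has covered 62% of the way to its product bond order at the transition state. For the carbon-carbon bond that forms, C9-C8 has covered 28% of the way to its product bond order. For the bond that breaks, C2-B3 has covered 32% of the way to its product bond order. On average the three forming and breaking bonds stand at 41% of their change in bond order, and the transition state is central.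

As for the sequence, along the path B3-O5 changes before C9-C8, and along the path C2-B3 lags behind B3-O5. Along the path C9-C8 and C2-B3 change together, and the path runs in one stage.

Two quantities bear on the direction of electron flow. Among the frontier orbitals of the separate partners, the gap from the HOMO of partner B to the LUMO of partner A at B3LYP-D3(BJ)/def2-SVP, 7.7 eV, is larger than the gap from the HOMO of partner A to the LUMO of partner B at B3LYP-D3(BJ)/def2-SVP, 6.4 eV. In the computed charges, partner B has given up 0.14 e of charge at the transition state, and partner A has taken up 0.14 e of charge at the transition state.

What remains is the height of the climb and the place where the step ends. Unless the sentence names something else, read every energy as electronic energy at ωB97X-D/def2-TZVP on geometries from B3LYP-D3(BJ)/def2-SVP in the gas phase and every barrier as measured from the complex of the two partners. In the calculation, the climb comes out as a barrier of 16.7 kcal/mol at ωB97X-D/def2-TZVP//B3LYP-D3(BJ)/def2-SVP in the gas phase, in electronic energy, above the complex of the two partners. The computed step closes with a -35.1 kcal/mol reaction energy at ωB97X-D/def2-TZVP//B3LYP-D3(BJ)/def2-SVP in the gas phase, in electronic energy, between the minima at the two ends of the path.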